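How high is the barrier for this step, and how far does the number differ from one level of theory to another?

Let us begin with the bonds to be broken and made, in the step as drawn: `COc1cccc([C:1]2=[CH:8][C@@H:2]3O[C@H:3]2[CH:6]=[CH:5]3)c1>>COc1cccc(-[c:1]2[cH:8][cH:2]o[cH:3]2)c1.[CH:5]#[CH:6]`. Two bonds break, C2-C5 and C3-C6, and no new link between separate atoms forms. In the reactant, the six-membered carbon ring runs through C1, C8, C2, C5, C6 and C3, and an oxygen bridges C2 and C3. Take away C5 and C6, and a five-membered ring of C1, C8, C2, the oxygen and C3 remains. The bonds in that ring rearrange: C2-C8 rises to a double bond, C1-C3 rises to a double bond, and C8-C1 drops to a single bond. C6-C5 is a double bond in the reactant and a triple bond in the small product. The methoxyphenyl group stays on C1.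

The step drawn here, read from left to right, is a retro-Diels-Alder loss of an alkyne from a 7-oxanorbornadiene to a furan.

The saddle point and the minima on both sides were optimised at B3LYP-D3(BJ)/def2-SVP, and each other level is a single point on those geometries. This leaves three open questions. How high is the saddle point at the level of the geometry? What do the two single-point levels give for it? And what do all three give for the energy of the whole step?

Unless something else is named, an energy here is an electronic energy at B3LYP-D3(BJ)/def2-SVP in the gas phase, and a barrier is counted from the reactant at its lowest located minimum. At the saddle point, the calculation arrives at a barrier of 37.2 kcal/mol in electronic energy above the reactant at its lowest located minimum at B3LYP-D3(BJ)/def2-SVP in the gas phase. The first single point gives a barrier of 38.8 kcal/mol in electronic energy above the reactant at its lowest located minimum at M06-2X/6-311+G(d,p)//B3LYP-D3(BJ)/def2-SVP in the gas phase. The second single point gives a barrier of 42.8 kcal/mol in electronic energy above the reactant at its lowest located minimum at PBE0-D3(BJ)/def2-SVP//B3LYP-D3(BJ)/def2-SVP in the gas phase.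

Now the two ends of the step, with `COc1cccc(C2=C[C@H]3C=C[C@@H]2O3)c1` on one side and `COc1cccc(-c2ccoc2)c1` with `C#C` on the other. The geometry's own level yields a reaction energy in electronic energy between the separate, relaxed molecules of the two sides at B3LYP-D3(BJ)/def2-SVP in the gas phase that comes to 15.5 kcal/mol. The first single point yields a reaction energy in electronic energy between the separate, relaxed molecules of the two sides at M06-2X/6-311+G(d,p)//B3LYP-D3(BJ)/def2-SVP in the gas phase that comes to 14.4 kcal/mol. The second single point yields a reaction energy in electronic energy between the separate, relaxed molecules of the two sides at PBE0-D3(BJ)/def2-SVP//B3LYP-D3(BJ)/def2-SVP in the gas phase that comes to 24.7 kcal/mol.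

Back at the saddle point, each single-point level can now be set against the level of the geometry. In electronic energy in the gas phase, the change from B3LYP-D3(BJ)/def2-SVP to M06-2X/6-311+G(d,p)//B3LYP-D3(BJ)/def2-SVP raises the barrier, counted from the reactant at its lowest located minimum, by 1.5 kcal/mol. In electronic energy in the gas phase, the change from B3LYP-D3(BJ)/def2-SVP to PBE0-D3(BJ)/def2-SVP//B3LYP-D3(BJ)/def2-SVP raises the barrier, counted from the reactant at its lowest located minimum, by 5.6 kcal/mol.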